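The question is which bonds change in the reaction `C=C(Cc1ccccc1)/[CH:9]=[CH:1]\[CH:4]=[CH:2]/[CH3:8]>>C=C(Cc1ccccc1)[CH2:9]/[CH:1]=[CH:4]\[CH:2]=[CH2:8]` and how high its barrier is. H8-C9 forms and H8-C8 breaks, so one bond forms, one bond breaks, and both belong to the same hydrogen. Four carbon-carbon bonds change their order around them. C8-C2 rises to a double bond. C4-C1 rises to a double bond. C2-C4 drops to a single bond. C1-C9 drops to a single bond.

Read along the chain, the reactant has C8 as a methyl carbon on C2, then a double bond between C2 and C4, a single bond between C4 and C1, and a double bond between C1 and C9. C9 carries the branching carbon, which holds a terminal methylene and a benzyl group, and these two groups stay as drawn on both sides. In the product, C8 is a terminal methylene carbon doubly bonded to C2, C2 is singly bonded to C4, C4 is doubly bonded to C1, and C1 is singly bonded to C9. C9 is now a methylene carbon between C1 and the branching carbon. C8 carries three hydrogens in the reactant and two in the product, and C9 carries one in the reactant and two in the product. Reactant and product are isomers, each with three carbon-carbon double bonds outside the phenyl ring. As drawn, C1 and C8 stand cis across the double bond of the reactant between C2 and C4, and C2 and C9 stand cis across the double bond of the product between C4 and C1. H8 passes from one end of the five-carbon stretch C8, C2, C4, C1, C9 to the other.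

Energies are electronic, at B3LYP-D3(BJ)/def2-SVP; the barrier is counted from the minimum at the reactant end of the path; each number in a solvent rests on single points at the gas-phase geometries and is set against the gas phase; 0.5 kcal/mol or less counts as about the same. For this transfer of H8 from C8 to C9, the calculation gives a barrier of 34.1 kcal/mol in the gas phase. In the conductor-like model acetonitrile leaves the barrier unchanged to the tenth of a kcal/mol and toluene leaves it unchanged to the tenth of a kcal/mol: both count as about the same as in the gas phase. In SMD acetonitrile raises the barrier by 0.2 kcal/mol and toluene raises it by 0.1 kcal/mol: both count as about the same as in the gas phase. The conductor-like model and SMD lie within 0.5 kcal/mol of each other in the barrier, for each solvent. Charges are IAO charges. The named atoms are the chain carbons C8, C2, C4, C1 and C9 and the hydrogen H8, and at them H8-C9 forms, H8-C8 breaks, C8-C2 and C4-C1 rise to double bonds, and C2-C4 and C1-C9 drop to single bonds. The named atoms bear about as much charge, whatever its sign, at the transition state as at the reactant end of the path. In every 100 steps computed alike whose named atoms bear about as much charge, signs aside, at the transition state, acetonitrile in the conductor-like model lowers the barrier in 48, raises it in 17 and leaves it about the same in 35: this step belongs to the 35 with about the same barrier; in SMD acetonitrile leaves this step's barrier about the same.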